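`[Pd:5](<-[P:2](C(C)(C)C)(C(C)(C)C)C(C)(C)C)([Cl:6])[CH2:1][CH2:4]c1n(-c2ccccc2Cl)c(-c2c(cccc2F)F)cn1`

The organic partner is an alkyl group held on Pd5 through C1, and its neighbour C4 carries an imidazole ring, attached at the carbon between the ring nitrogens. That ring bears, on one nitrogen, a phenyl group with an ortho chlorine, and on the adjacent carbon a phenyl group with fluorine at each ortho position. The step reads as follows: `[Pd:5](<-[P:2](C(C)(C)C)(C(C)(C)C)C(C)(C)C)([Cl:6])[CH2:1][CH2:4]c1n(-c2ccccc2Cl)c(-c2c(cccc2F)F)cn1>>[PdH:5]<-1([Cl:6])(<-[CH2:1]=[CH:4]1c1n(c(-c2c(cccc2F)F)cn1)-c1ccccc1Cl)<-[P:2](C(C)(C)C)(C(C)(C)C)C(C)(C)C`.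

The change drawn is a beta-hydride elimination at palladium. In the starting complex Pd5 bears tri-tert-butylphosphine and chloride. Energies and geometries stem from the neural network potential OrbMol v2. In the drawing Pd5-H4 forms while C4-H4 breaks; C4 joins Pd5 as part of the bound alkene. The imidazole and both aryl rings are spectators, with every bond in them unchanged in the drawing.

What the drawing leaves open can be put as questions. Does anything hold H4 before the step begins? At the start H4 and C4 are held by Pd5 in an agostic contact that is not drawn. How are the groups arranged around the metal? On Pd5, C1 lies opposite P2 at the start and the former H4 opposite Cl6 at the end, and no rearranged form was calculated.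

How do the atoms move across the three points? Take the migrating hydrogen first. C4-H4 is 1.26 Å at the start and 1.61 Å at the saddle. Pd5-H4 runs from 1.55 Å at the transition state to 1.51 Å at the end. Next comes the carbon framework on the metal. At the start Pd5-C4 is 2.27 Å, at the saddle point 2.24 Å. At the saddle point Pd5-C1 reads 2.13 Å; it is 2.02 Å at the start and 2.33 Å at the end. C1-C4 is 1.47 Å at the start, 1.40 Å in the transition structure and 1.35 Å at the end. Then come the remaining ligands. At the saddle point Pd5-P2 comes to 2.35 Å; it is 2.40 Å at the start and 2.29 Å at the end. At the start Pd5-Cl6 is 2.34 Å, at the transition state 2.38 Å, at the end 2.42 Å.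

OrbMol v2 approximates ωB97M-V/def2-TZVPD, and a small network taught at this level on like steps corrected the electronic energies. The energies can now be read. Barriers start from the starting minimum, in gas-phase electronic energy. The forward direction takes a climb of 1.4 kcal/mol to the saddle point. The path started from a single starting conformer. Counted from the start, the final form is 4.1 kcal/mol lower. Cautions attach to these energies. One barrier of the step, forward or back, is near the error of the method. Zero-point energy is left out of the electronic energies, and a hydrogen moves in this step.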